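The question: for `CS(=O)(=O)[N:9]=[N+:8]=[N-:3].C[C:4](CC#N)=[CH2:1]>>CS(=O)(=O)[N:9]1[N:8]=[N:3][C@:4](C)(CC#N)[CH2:1]1`, which bonds change, where along the path does the transition state lie, and how high is the barrier?

Five atoms make up the ring in which the bonds change: N9, N8 and N3 of the azide chain, then C4 and C1 of the alkene. As drawn, from left to right, this step is a 1,3-dipolar cycloaddition of an azide to an alkene. Partner A is `CS(=O)(=O)[N:9]=[N+:8]=[N-:3]`, which bears N3, N8 and N9, and partner B is `[CH2:1]=[C:4](C)CC#N`, which bears C1 and C4.

The drawn structures settle the bookkeeping. N9 carries the methanesulfonyl group, and N3 is the free end of the chain. C1 is a methylene end with two hydrogens, while C4 carries a methyl group and a cyanomethyl group. Two bonds form, N9-C1 and N3-C4, and they close the ring. N9-N8 drops to a single bond, and C1-C4 drops to a single bond. No atom leaves either partner, and C4 ends up bonded to N3, C1 and its two groups.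

Is there an intermediate between the two sides? The path has a single stage. How long are the new contacts at the transition state? The optimised structure has lengths of 2.14 Å for N9-C1 and 2.20 Å for N3-C4 at the transition state. At the other end of the path the ring has an N9-C1 distance of 1.47 Å at the product end of the path and an N3-C4 distance of 1.50 Å.

How far have the bonds come? By bond order is meant the Wiberg bond order in the IAO basis, by charge the IAO charge, at B3LYP-D3(BJ)/def2-SVP. The bond order of N9-C1 at the transition state, 0.32, and that of N3-C4, 0.32, are about the same. The two forming bonds have made 33% of their change in bond order on average at the transition state. Along the azide chain and the alkene the structure has N9-N8 with a bond order of 1.40, N8-N3 with a bond order of 2.11 and C1-C4 with a bond order of 1.54. Where between reactants and product does the transition state lie? The saddle point is early.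

What happens to the charge on the two atoms of the new bond N9-C1? The calculation has N9 with a charge of -0.52 e at the reactant end of the path and N9 with a charge of -0.44 e at the transition state. For the other atom of that bond it has C1 with a charge of -0.30 e at the reactant end of the path and C1 with a charge of -0.24 e at the transition state.

What does reaching this structure cost? Unless something else is named, an energy here is a free energy (low modes after Grimme, 1 atm) at PBE0-D3(BJ)/def2-TZVP on geometries from B3LYP-D3(BJ)/def2-SVP in the gas phase and a barrier is counted from the separated molecules. Bending each partner into shape has its price, and the electronic distortion energy of partner A at B3LYP-D3(BJ)/def2-SVP in the gas phase, 26.3 kcal/mol, is larger than that of partner B, 7.9 kcal/mol. Against this stands an electronic interaction energy of -22.6 kcal/mol between the two distorted partners at the transition state at B3LYP-D3(BJ)/def2-SVP in the gas phase. For the whole climb the calculation gives a barrier that comes to 31.2 kcal/mol above the separated molecules, in free energy (low modes after Grimme, 1 atm) at PBE0-D3(BJ)/def2-TZVP//B3LYP-D3(BJ)/def2-SVP in the gas phase.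

Where does the step end? The two sides are separated by a reaction energy that comes to -11.7 kcal/mol between the separate, relaxed molecules of the two sides, in free energy (low modes after Grimme, 1 atm) at PBE0-D3(BJ)/def2-TZVP//B3LYP-D3(BJ)/def2-SVP in the gas phase.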